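In `C[C:8]1=[CH:1]C[C:2](=O)[C:7]1=O>>C[C:8](=[C:7]=O)[CH:1]1C[C:2]1=O`, the bond to make is C2-C1 and the bond to break is C7-C2. By its class are meant the steps of two public data sets, computed anew, that share its pattern of bonds formed, broken and changed in order between the same elements. The starting material `C[C:8]1=[CH:1]C[C:2](=O)[C:7]1=O` is a single five-membered carbon ring with two ketone groups on neighbouring carbons, C2 and C7, and the bond between those two carbons is the one that has to go. Round the ring from C7 stand C8, which carries the methyl group; C1, which carries one hydrogen and is double-bonded to C8; an unlabelled methylene carbon; and then C2, bonded to C7. C7, C8 and C1 thus make up an enone, with the methyl group at C8 and the hydrogen at C1. C1 and C2 are both bonded to the methylene carbon, so the new bond between them closes a three-membered ring. In the same step C7-C8 rises to a double bond and C8-C1 drops to a single bond. At the saddle point the reacting atoms C2, C1, C8 and C7 form a ring of four atoms. The product `C[C:8](=[C:7]=O)[CH:1]1C[C:2]1=O` is a cyclopropanone bearing a ketene side chain: the new three-membered ring holds C1, C2 and the methylene carbon, and C2 keeps its ketone oxygen. C1 now bears C8 as its substituent, and C8 bears the methyl group and the double bond to C7, the ketene carbon with its oxygen. No hydrogen changes its carbon: C1 has its one hydrogen on both sides of the arrow, and the methylene carbon has its two. One molecule goes in and one comes out, with no atom lost. Counted from the minimum at the reactant end of the path: electronic energies, gas phase, geometries from B3LYP-D3(BJ)/def2-SVP throughout. The barrier of this step: 81.7 kcal/mol at B3LYP/def2-SVP; 82.3 kcal/mol at B3LYP-D3(BJ)/def2-SVP; the move, +0.6 kcal/mol. Among the 808 steps of its class computed alike the median move is -0.4 kcal/mol; between -1.4 kcal/mol and +0.4 kcal/mol lie eight of ten: this step lies over the upper end of that span. A small median move, -0.4 kcal/mol: what counts on a next step of this class computed alike is the allowance, 1.0 kcal/mol around the barrier at B3LYP/def2-SVP with the median added: it held in eight of ten or more of these steps. This step's own sum, 81.3 kcal/mol, misses its barrier at B3LYP-D3(BJ)/def2-SVP by 1.0 kcal/mol: within the allowance; that allowance is the span's longer side: a step can lie beyond the nearer end of the span and within the allowance; taken as it is, the barrier at B3LYP/def2-SVP misses that at B3LYP-D3(BJ)/def2-SVP by 0.6 kcal/mol; this step is itself among the 808 steps counted.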